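`C[C:4](O)([OH:2])[CH:6](N)[CH2:1]O`

Read as drawn, the reactant carries its reacting groups on two neighbouring carbons. C4 bears a methyl group and two hydroxyl groups, one of which has the oxygen O2. C6, bonded to C4, bears an amino group, one hydrogen and a hydroxymethyl group, whose methylene carbon is C1. The reaction as drawn is `C[C:4](O)([OH:2])[CH:6](N)[CH2:1]O>>C[C:4](O)([CH2:1]O)[CH:6](N)[OH:2]`. On the product side C4 still holds its methyl group and its other hydroxyl group, and C6 still holds its amino group and its hydrogen, but the hydroxymethyl group now stands on C4 and the hydroxyl group with O2 stands on C6. The two groups have traded places between C4 and C6. Four bonds are therefore involved: C4-C1 forms, C6-O2 forms, C6-C1 breaks and C4-O2 breaks. In the calculation the reacting atoms form a ring of four atoms at the transition state. What the drawing leaves open is where that transition state lies on the path and how the four changes are spaced along it.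

Energies now enter, and unless something else is named, an energy here is an electronic energy at B3LYP-D3(BJ)/def2-SVP in the gas phase, and a barrier is counted from the minimum at the reactant end of the path. For the changing bonds, the bond orders are of Wiberg's kind, in the IAO basis.

The bonds to watch on the climb are C6-C1 and C4-O2: 24% into the stretch of the path in which the bonds change, the electronic energy at B3LYP-D3(BJ)/def2-SVP in the gas phase stands at 60.7 kcal/mol above the minimum at the reactant end of the path; C4-C1 is 2.45 Å long (bond order 0.03), C6-O2 is 2.40 Å long (0.02), C6-C1 is 1.89 Å long (0.77), C4-O2 is 1.97 Å long (0.60).

Where does the transition state lie? The transition state lies at 51% of the stretch of the path in which the bonds change. The climb to it amounts to a barrier in electronic energy above the minimum at the reactant end of the path at B3LYP-D3(BJ)/def2-SVP in the gas phase that comes to 93.1 kcal/mol. Beside it stands a barrier in electronic energy above the minimum at the reactant end of the path at ωB97M-V/def2-TZVP//B3LYP-D3(BJ)/def2-SVP in the gas phase that comes to 98.6 kcal/mol.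

How far have the four bonds come at that point? The four forming and breaking bonds have made 49% of their change in bond order at the transition state, on average: by that measure (under 40% early, over 60% late) it is central; where it lies on the way, in per cent of the stretch, is another measure. The path runs in one stage.

Do the bonds change together or one after the other? At C4, along the path C4-C1 lags behind C4-O2. For the pair on C6, along the path C6-C1 changes before C6-O2. Across the ring, along the path C6-O2 lags behind C4-O2.

The bonds to watch at the close of the stretch are C4-C1 and C6-O2: 100% into the stretch of the path in which the bonds change, the electronic energy at B3LYP-D3(BJ)/def2-SVP in the gas phase stands at 17.8 kcal/mol above the minimum at the reactant end of the path; C4-C1 is 1.73 Å long (bond order 0.88), C6-O2 is 1.61 Å long (0.86), C6-C1 is 2.54 Å long (0.01), C4-O2 is 2.49 Å long (0.02).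

At 100% of that stretch the path is not yet at its end: the energy there lies 26.4 kcal/mol above the minimum at the product end of the path. The reaction comes with a reaction energy of -8.6 kcal/mol in electronic energy between the minima at the two ends of the path at B3LYP-D3(BJ)/def2-SVP in the gas phase.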